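Student: What happens when this amine meets bromoethane, and what does the step cost?

Tutor: Let us read the drawing before anything else: `c1c(c(ccc1)C[N:6]1CCN(CCC1)c1c(c([nH]nc1)=O)Br)C.C[CH2:3][Br:4]>>Cc1ccccc1C[N@+:6]1([CH2:3]C)CCCN(c2cn[nH]c(=O)c2Br)CC1.[Br-:4]`. N6 is a ring nitrogen, and it bears a benzyl group whose benzene ring has a methyl group at the ortho position. The substrate's ring holds seven atoms, and its second nitrogen carries a ring with a bromine and a carbonyl group. C3 is the methylene carbon of the bromoethane, and it carries a methyl group and Br4. In the product N6 is bonded to C3 and has a positive charge, and Br4 stands alone as bromide. Two bonds change: N6-C3 forms and C3-Br4 breaks.

What happens here is a substitution of halide by a tertiary amine.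

Now think it through as the forecaster did, from the structures alone. The forecaster reasoned that two neutral partners would turn into a separated pair of charges here. It expected nothing in the surroundings to ease that separation, and it expected a late transition state. The forecaster thought the methyl group on C3 would add to the barrier. It thought bromide would help as a good leaving group. The carbon-bromine bond should be strongly stretched at the saddle point. The forecaster judged that the groups around N6 would keep the forming bond from getting short.

Now let us look at the two bonds in the calculation. The optimised structure has 1.99 Å for N6-C3 and 2.57 Å for C3-Br4 in the transition structure. Beside these stand a C3-Br4 distance of 1.95 Å at the start of the path and an N6-C3 distance of 1.52 Å at the end of the path. On the forming bond, the blind forecast of 2.08 Å for N6-C3 in the transition state lay 0.09 Å too long. The forecast of 2.55 Å for C3-Br4 ended up 0.02 Å too short.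

You can also ask how much of each bond is present in that structure. GFN2-xTB provided the Wiberg bond orders and the charges. The saddle point carries a bond order of 0.37 for N6-C3 in the transition state and a bond order of 0.50 for C3-Br4.

That leaves the cost you asked about. Behind energies and coordinates stands a neural network potential named OrbMol v2. Barriers count from the two partners' complex, as gas-phase electronic energy, if nothing else is said. For this step the computation gives a barrier of 35.5 kcal/mol. The blind guess of 25.0 kcal/mol for the barrier proved 10.5 kcal/mol too low. A single initial conformer stands behind the barrier. The potential was fitted to ωB97M-V/def2-TZVPD.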